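`CO[C:7]([CH:3]=[CH2:5])=[CH2:1].NC(=O)[CH:2]=[CH2:8]`

Six carbon atoms make up the ring in which the bonds change at the saddle point: C1, C7, C3 and C5 of the diene `CO[C:7]([CH:3]=[CH2:5])=[CH2:1]`, and C2 and C8 of the acrylamide `NC(=O)[CH:2]=[CH2:8]`. The diene is s-cis there, and the approach is endo.

What do the drawn structures demand? C5-C2 forms and C1-C8 forms. C5-C3 drops to a single bond, C7-C1 drops to a single bond, and C2-C8 drops to a single bond. C3-C7 rises to a double bond. The methoxy group stays on C7 and the amide group stays on C2, and the result is the cyclohexene `COC1=CC[C@H](C(N)=O)CC1`.

Where do the geometries come from? The saddle point and the minima on both sides of it were optimised at B3LYP-D3(BJ)/def2-SVP in the gas phase. At each of the other levels only the energies of these structures were evaluated anew.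

How is an energy to be read in what comes next? As a convention, energies are given in electronic energy at B3LYP-D3(BJ)/def2-SVP in the gas phase, unless something else is named, and a barrier is counted from the separated molecules.

How far does the number differ once the level is exchanged, and in which direction? Take the two other levels one by one, beginning with the one whose name stands closest to that of the geometry's own level.

For this level, set against B3LYP-D3(BJ)/def2-SVP, B3LYP/6-31G(d)//B3LYP-D3(BJ)/def2-SVP raises the barrier, counted from the separated molecules, by 9.8 kcal/mol, both in electronic energy in the gas phase.

What does the remaining level do to the same quantity? Here, set against B3LYP-D3(BJ)/def2-SVP, ωB97X-D/def2-SVP//B3LYP-D3(BJ)/def2-SVP raises the barrier, counted from the separated molecules, by 4.7 kcal/mol, both in electronic energy in the gas phase.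

How high, then, is the barrier itself at each of the three levels? For this cycloaddition, the barrier in electronic energy above the separated molecules in the gas phase, always with the saddle point and the minima on both sides as optimised at B3LYP-D3(BJ)/def2-SVP, comes to 9.2 kcal/mol at B3LYP-D3(BJ)/def2-SVP, 19.0 kcal/mol at B3LYP/6-31G(d) and 13.8 kcal/mol at ωB97X-D/def2-SVP.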